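We stand at the reactant end of the path, with every bond still as it is drawn on the board: `O=C/[C:8]([CH:4]=[CH2:9])=[CH:6]/[CH:7]=[C:3]=O>>O=C[C:8]1=[CH:4][CH2:9][C:3](=O)[CH:7]=[CH:6]1`. As drawn, from left to right, this step is a six-electron ring closure of a dienylketene to a cyclohexa-2,4-dienone.

Let us read the atoms off the left-hand side, slowly. C8 carries two groups, the formyl group and a vinyl group made of C4 and the methylene end C9. C8 is double-bonded to C6, and C6 is joined by a single bond to C7. C7 is double-bonded to C3, the ketene carbon, which also has its double bond to oxygen. So C3 has two double bonds on the left. Walking from C9 through C4, C8, C6 and C7 to C3, we pass along a chain of six carbons, and its two ends are the atoms that meet.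

Now the right-hand side. The product as drawn has a six-membered ring. The new bond is C3-C9, and no bond breaks. Comparing the two drawings, C4-C9 drops to a single bond and C8-C4 rises to a double bond. C6-C8 drops to a single bond, C7-C6 rises to a double bond, and C3-C7 drops to a single bond. The oxygen on C3 stays, now as a ring ketone, and the formyl group stays on C8. No hydrogen moves between the two drawings.

As we walk the path, what follows is electronic energy at B3LYP-D3(BJ)/def2-SVP in the gas phase wherever nothing else is named, with each barrier counted from the minimum at the reactant end of the path. On the bonds, the bond orders are of Wiberg's kind, in the IAO basis and the charges are IAO charges.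

Our eyes go to the pair of carbons at the ends of the chain, C3 and C9: 25% into the stretch of the path in which the bonds change, the electronic energy at B3LYP-D3(BJ)/def2-SVP in the gas phase stands at 5.0 kcal/mol above the minimum at the reactant end of the path; C3-C9 is 2.36 Å long (bond order 0.17).

Where does the transition state lie? The transition state comes at 36% of the stretch of the path in which the bonds change. Judged by how far the bond changes have come, the transition state is early. Along the path the bonds change in one stage.

How high is that saddle point? The calculation gives a barrier of 5.6 kcal/mol in electronic energy above the minimum at the reactant end of the path at B3LYP-D3(BJ)/def2-SVP in the gas phase. Beside it stands a barrier of 8.9 kcal/mol in electronic energy above the minimum at the reactant end of the path at ωB97M-V/def2-TZVP//B3LYP-D3(BJ)/def2-SVP in the gas phase.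

Where along the path does the change in C3-C9 reach its midpoint? C3-C9 is half changed at 54% of the stretch of the path in which the bonds change.

We stay with the new bond, C3-C9: 96% into the stretch of the path in which the bonds change, the electronic energy at B3LYP-D3(BJ)/def2-SVP in the gas phase stands at 21.2 kcal/mol below the minimum at the reactant end of the path; C3-C9 is 1.64 Å long (bond order 0.90). At 96% of that stretch the path is not yet at its end: the energy there lies 7.0 kcal/mol above the minimum at the product end of the path. Between the two minima the calculation finds a -28.2 kcal/mol reaction energy in electronic energy between the minima at the two ends of the path at B3LYP-D3(BJ)/def2-SVP in the gas phase.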